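`COCc1cc[c:3]([O:8]/[C:4](C(F)(F)F)=[N:9]/C)cc1`

Which bonds have to be made and broken among C3, N9 and O8 in this step? You read the answer off the drawing: `COCc1cc[c:3]([O:8]/[C:4](C(F)(F)F)=[N:9]/C)cc1>>COCc1cc[c:3]([N:9](C)[C:4](C(F)(F)F)=[O:8])cc1`. As drawn, from left to right, this step is a Chapman rearrangement.

Start on the left. You have a benzene ring, and O8 on its carbon C3 links that ring to C4. C4 carries a trifluoromethyl group and is joined by a double bond to N9, and N9 carries a methyl group. What is this molecule? It is an aryl imidate, with O8 and N9 both on C4. The two ring carbons next to C3 each bear a hydrogen, and on the ring carbon opposite C3 you find a methoxymethyl group. Neither side of the reaction has a formal charge.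

Now look to the right. Which atom does C3 hold there? It holds N9: C3-N9 forms and C3-O8 breaks. And what of O8, cut off from the ring? It stands on C4 alone, as O8-C4 rises to a double bond and C4-N9 drops to a single bond. What do you have at the end? You have a trifluoroacetamide, in which O8 is the carbonyl oxygen and N9 is the amide nitrogen, with three single bonds, one of them to the ring.

The geometries are those optimised in the gas phase, and a solvent model enters by single-point energies on them; barriers are told in electronic energy, at B3LYP-D3(BJ)/def2-SVP; as its zero a barrier has the reactant at its lowest located minimum. This step has a barrier of 43.8 kcal/mol in the gas phase and one of 42.0 kcal/mol in a conductor-like polarizable continuum model of acetonitrile, a shift of -1.8 kcal/mol with the change of medium. Among the steps counted for the class, 151 in all, the median of the shifts is -2.1 kcal/mol, and -3.5 kcal/mol to -1.1 kcal/mol is the span of eight in ten; this step is one of the counted; it lies within that span. With a further step of the class in view, its barrier in the gas phase less 2.1 kcal/mol stands for the one in the conductor-like model of acetonitrile; the margin that goes with the estimate is 1.4 kcal/mol, the farthest that the span runs from its median; what the margin covers is the shift's spread among the counted steps, not a model's error; the margin of this class is larger than half of its median shift (1.4 kcal/mol against 2.1 kcal/mol): in eight of ten counted steps the barrier shifts the same way, by -3.5 kcal/mol at one end and -1.1 kcal/mol at the other. Carried out on this step, the rule gives 43.8 kcal/mol less 2.1 kcal/mol, that is 41.7 kcal/mol, and the calculation in the conductor-like model of acetonitrile has 42.0 kcal/mol, and that leaves 0.3 kcal/mol, inside the margin; had nothing been taken off, 1.8 kcal/mol would lie between the two.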